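`CC(=O)[C@H]1[N:3]([CH3:1])[CH2:9]1`

A: Begin with the ring in which the bonds change. At the saddle point the reacting atoms form a ring of five: C1, H1, H9, C9 and N3. Here is the whole step: `CC(=O)[C@H]1[N:3]([CH3:1])[CH2:9]1>>CC(=O)[C@H]1[N+:3]([CH2-:1])=[CH:9]1.[H][H]`.

B: Let me read it from the reactant `CC(=O)[C@@H]1[CH2:9][N:3]1[CH3:1]`. N3 sits in a three-membered ring and carries a methyl group, whose carbon is C1. C9 is the ring carbon that bears two hydrogens. The other ring carbon holds the acetyl group. Which bonds have to go?

A: Two bonds to hydrogen. C1-H1 breaks on the methyl group and C9-H9 breaks on the ring carbon. Between the two released hydrogens, H1-H9 forms, and this gives `[H][H]`.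

B: And what stays is `[CH2-:1][N+:3]1=[CH:9][C@H]1C(C)=O`, drawn with a positive formal charge on N3, a negative one on C1, and a double bond from N3 to C9 inside the small ring. The acetyl group is drawn unchanged on both sides. At which level was the saddle point located?

A: The saddle point and the minima on both sides of it were optimised at B3LYP-D3(BJ)/def2-SVP in the gas phase. Every other level is a single point on those geometries. As a convention for what comes next, energies are given in electronic energy at B3LYP-D3(BJ)/def2-SVP in the gas phase, unless something else is named, and a barrier is counted from the minimum at the reactant end of the path.

B: Then my questions are these. How high is the climb at the level of the geometries? How much does that number move when the level changes, and in which direction? Let us hear the shifts ahead of the barriers, one level after the other.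

A: I start with the level that keeps the basis set of the optimisation. The calculation gives that going from B3LYP-D3(BJ)/def2-SVP to B3LYP/def2-SVP//B3LYP-D3(BJ)/def2-SVP, in electronic energy in the gas phase, raises the barrier, counted from the minimum at the reactant end of the path, by 1.5 kcal/mol.

B: Next the two levels with the other basis set.

A: For one of them, the calculation gives that going from B3LYP-D3(BJ)/def2-SVP to M06-2X/def2-TZVP//B3LYP-D3(BJ)/def2-SVP, in electronic energy in the gas phase, raises the barrier, counted from the minimum at the reactant end of the path, by 7.9 kcal/mol. For the other, it gives that going from B3LYP-D3(BJ)/def2-SVP to ωB97M-V/def2-TZVP//B3LYP-D3(BJ)/def2-SVP, in electronic energy in the gas phase, raises the barrier, counted from the minimum at the reactant end of the path, by 8.1 kcal/mol.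

B: Those are differences. What are the barriers themselves, in the same order of levels?

A: According to the calculation, the barrier in electronic energy above the minimum at the reactant end of the path in the gas phase, always with the saddle point and the minima on both sides as optimised at B3LYP-D3(BJ)/def2-SVP, comes to 83.2 kcal/mol at B3LYP-D3(BJ)/def2-SVP, 84.7 kcal/mol at B3LYP/def2-SVP, 91.1 kcal/mol at M06-2X/def2-TZVP and 91.3 kcal/mol at ωB97M-V/def2-TZVP.

B: One more question, on the two ends of the path. Where does the product side lie relative to the reactant at the level of the geometries, and where at the remaining levels?

A: At the geometries' own level the calculation gives a reaction energy in electronic energy between the minima at the two ends of the path at B3LYP-D3(BJ)/def2-SVP in the gas phase that comes to 72.8 kcal/mol. The single points then give a reaction energy in electronic energy between the minima at the two ends of the path at B3LYP/def2-SVP//B3LYP-D3(BJ)/def2-SVP in the gas phase that comes to 73.0 kcal/mol. After that comes a reaction energy in electronic energy between the minima at the two ends of the path at M06-2X/def2-TZVP//B3LYP-D3(BJ)/def2-SVP in the gas phase that comes to 76.9 kcal/mol. The remaining single point gives a reaction energy in electronic energy between the minima at the two ends of the path at ωB97M-V/def2-TZVP//B3LYP-D3(BJ)/def2-SVP in the gas phase that comes to 79.4 kcal/mol.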